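Which bonds are made and which broken in `[C-:4]#[O+:5].C[NH:3]/[CH:1]=N\O>>C[NH:3][C:4](=[O:5])/[CH:1]=N\O`? The steps classed with this one are steps that start from two molecules, taken from a public data set and computed anew; they share one pattern of bonds with it: a carbon-carbon bond forms, a carbon-nitrogen bond forms, a carbon-nitrogen bond breaks and a carbon-oxygen triple bond becomes a double bond. The class takes in which changing bonds share an atom and leaves out all else in a structure; in size the members go up to 10 non-hydrogen atoms.

What are the two molecules? One is carbon monoxide: C4 is joined to O5 by a triple bond, with the formal negative charge on C4 and the formal positive charge on O5. The other is an open chain. N3 bears a methyl group and one hydrogen and is bonded to C1. C1 bears one hydrogen and is joined by a double bond to an unlabelled nitrogen, and that nitrogen carries a hydroxyl group.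

Which atoms exchange partners? C4 is the carbon that enters between N3 and C1. C4-C1 forms, N3-C4 forms, N3-C1 breaks, and C4-O5 drops to a double bond. At the saddle point C1, N3 and C4 form a three-membered ring, and O5 lies outside it.

What is new in the product? C4 is now a neutral carbonyl carbon that bears O5, N3 and C1. N3 is now an amide nitrogen, and C1 bears C4 where it bore N3.

Gas phase, electronic energies, barriers from the separated molecules; the geometries come from B3LYP-D3(BJ)/def2-SVP.

At M06-2X/def2-TZVP this step's barrier is 68.5 kcal/mol, at ωB97M-V/def2-TZVP 69.5 kcal/mol: a move by +1.0 kcal/mol. The 68 steps of its class computed alike show +0.5 kcal/mol in the median for that change, eight of ten between -0.4 kcal/mol and +1.3 kcal/mol: this step lies inside that span. The class's median move is small, +0.5 kcal/mol, so it is the allowance that counts; what carries over to a next step computed alike is the barrier at M06-2X/def2-TZVP plus the class's median, with an allowance of 0.9 kcal/mol, as an estimate of the barrier at ωB97M-V/def2-TZVP: eight of ten or more of the counted steps lay inside. Taken as it is, this step's barrier at M06-2X/def2-TZVP misses the one at ωB97M-V/def2-TZVP by 1.0 kcal/mol; with the median added the sum reads 69.0 kcal/mol and misses by 0.5 kcal/mol: within the allowance. This step belongs to the 68 steps counted.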